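Which bonds have to be made and broken in `COC(=O)[N:9]=[N+:6]=[N-:2].Brc1ccc([C:8]#[CH:1])cc1>>COC(=O)[n:9]1[n:6][n:2][c:8](-c2ccc(Br)cc2)[cH:1]1`? Two bonds form, N9-C1 and N2-C8, and no bond breaks. N9 and N2 are the ends of the azide chain, while C1 and C8 are the ends of the alkyne. N6 stays bonded to N2 and to N9, and C1 stays bonded to C8, yet each of these bonds is drawn differently in the product. The product `COC(=O)n1cc(-c2ccc(Br)cc2)nn1` carries a five-membered ring, with the methoxycarbonyl group on one ring nitrogen and the bromine-bearing aryl ring on a ring carbon.

The step drawn here, read from left to right, is a 1,3-dipolar cycloaddition of an azide to an alkyne.

So how high is the saddle point on the way there? And what does a height mean here: in which kind of energy, and counted from where? A figure needs its terms: the setting, unless another is named: electronic energy, ωB97M-V/def2-TZVP//B3LYP-D3(BJ)/def2-SVP, the gas phase, with a barrier measured from the separated molecules. The calculation arrives at a barrier of 21.8 kcal/mol above the separated molecules, in electronic energy at ωB97M-V/def2-TZVP//B3LYP-D3(BJ)/def2-SVP in the gas phase.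

That figure is bare electronic energy, and a sceptic has to ask what happens once the vibrations are counted. Does the zero-point term move it? With that term the saddle point shows a barrier of 22.2 kcal/mol above the separated molecules, in electronic energy with zero-point energy at ωB97M-V/def2-TZVP//B3LYP-D3(BJ)/def2-SVP in the gas phase. Enthalpy is the next kind to examine, and here the calculation has a barrier of 22.1 kcal/mol above the separated molecules, in enthalpy at ωB97M-V/def2-TZVP//B3LYP-D3(BJ)/def2-SVP in the gas phase.

What about free energy? Taken for activation, this quantity is the difference between the saddle point and the state from which it is reached, and it is what enters a rate. Every such figure rests on a recipe, so each recipe has to be named. The harmonic recipe yields a barrier of 33.0 kcal/mol above the separated molecules, in free energy (harmonic, 1 atm) at ωB97M-V/def2-TZVP//B3LYP-D3(BJ)/def2-SVP in the gas phase. At B3LYP-D3(BJ)/def2-SVP in the gas phase, free energy (harmonic, 1 atm) in place of electronic energy raises the barrier, counted from the separated molecules, by 11.2 kcal/mol. Does the handling of the low modes matter? Their treatment after Grimme gives a barrier of 35.0 kcal/mol above the separated molecules, in free energy (low modes after Grimme, 1 atm) at ωB97M-V/def2-TZVP//B3LYP-D3(BJ)/def2-SVP in the gas phase. And the standard state? The harmonic recipe on the molar scale comes to a barrier of 31.1 kcal/mol above the separated molecules, in free energy (harmonic, 1 M) at ωB97M-V/def2-TZVP//B3LYP-D3(BJ)/def2-SVP in the gas phase. The Grimme recipe on that scale stands at a barrier of 33.1 kcal/mol above the separated molecules, in free energy (low modes after Grimme, 1 M) at ωB97M-V/def2-TZVP//B3LYP-D3(BJ)/def2-SVP in the gas phase.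

All of these figures count from the separated molecules. From where else can the count start? The two partners also form a complex, and this minimum at the reactant end of the path is a starting point of its own. Counted from there, the saddle point shows a barrier of 24.5 kcal/mol above the complex of the two partners, in electronic energy at ωB97M-V/def2-TZVP//B3LYP-D3(BJ)/def2-SVP in the gas phase. The harmonic free energy from that starting point is a barrier of 27.6 kcal/mol above the complex of the two partners, in free energy (harmonic, 1 M) at ωB97M-V/def2-TZVP//B3LYP-D3(BJ)/def2-SVP in the gas phase. How far apart do the two starting points lie? Counted from the complex of the two partners the barrier in electronic energy at B3LYP-D3(BJ)/def2-SVP in the gas phase is 4.1 kcal/mol higher than counted from the separated molecules. The depth of the complex is no sharp number here: in a double-zeta basis close partners borrow each other's basis functions, and that lowers both the complex and the transition state by a few kcal/mol against the separated molecules.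

Where does the step lead? The path spans a -63.6 kcal/mol reaction energy between the minima at the two ends of the path, in electronic energy at B3LYP-D3(BJ)/def2-SVP in the gas phase. The step delivers a -63.4 kcal/mol reaction energy between the minima at the two ends of the path, in electronic energy at ωB97M-V/def2-TZVP//B3LYP-D3(BJ)/def2-SVP in the gas phase.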